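I begin with the bonds that form and break, and I write the step out first. `[CoH:1]<-1(<-[C-]#[O+])(<-[C-:4]#[O+])(<-[P:6](C)(C)C)<-[CH:5](=[CH2:2]1)[C@@]1(C)O[C@]([C@H](Br)CC1)(CC[C@H]1[C@@]2(O[C@](C)([C@@H]1C)CC2)C)C>>[Co:1]([CH2:2][CH2:5][C@@]1(CC[C@@H](Br)[C@@](O1)(CC[C@H]1[C@@]2(C)CC[C@](C)(O2)[C@@H]1C)C)C)(<-[P:6](C)(C)C)(<-[C-]#[O+])<-[C-:4]#[O+]`. C5-H1 forms, and Co1-H1 and Co1-C5 pass into an agostic contact. In kind, the step is an insertion of an alkene into a cobalt-hydrogen bond that gives the linear alkyl. I see H1 travel from Co1 to C5, while C2 takes up a bond to Co1. Both geometries and energies are those of OrbMol v2, which is a neural network potential; OrbMol v2 was fitted to ωB97M-V/def2-TZVPD, and a small network taught at that level on similar steps corrected geometries and energies alike. Now I read the metal. In the starting complex Co1 carries trimethylphosphine and two carbon monoxide ligands. The alkene C5-C2 and H1 fill the remaining places on Co1. The alkene is a vinyl group on a six-membered oxygen ring. That ring also carries a bromine and a side chain ending in an oxygen-bridged bicycle.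

The drawing leaves me questions. How does the alkene sit against H1? The alkene starts lined up with the bond from Co1 to H1. Where does the phosphine stand? On Co1, P6 starts opposite H1, and at the end it still stands opposite H1. Does the new alkyl let go of the metal? The drawing omits it, but at the end H1 and C5 are still held by Co1, an agostic contact. Which spin state do I carry along? The complex was treated as a singlet at all three points. Were other ligand arrangements tried? Forms with the ligands rearranged were not computed. Does the rest of the molecule take part? No other reactive group of the molecule was tested.

I follow the moving hydrogen first. At the saddle point C5-H1 is 1.63 Å, after the step 1.22 Å. At the transition state Co1-H1 comes to 1.49 Å; it is 1.47 Å before the step and 1.62 Å after the step. Then I turn to the carbons of the alkene. At the transition state Co1-C5 reads 2.12 Å; it is 2.17 Å before the step and 2.14 Å after the step. C5-C2 measures 1.40 Å at the saddle, against 1.37 Å before the step and 1.47 Å after the step. Co1-C2 is 2.06 Å at the saddle point and 1.97 Å after the step. The angle C2-Co1-H1 measures 89° in the transition structure. I check the ligands too. Co1-P6 is 2.19 Å before the step, 2.16 Å at the saddle point and 2.12 Å after the step. Before the step Co1-C4 is 1.76 Å, at the transition state 1.78 Å, after the step 1.81 Å.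

Now I come to the energies. Counting starts at the starting minimum, in gas-phase electronic energy. The path crosses a saddle point 2.1 kcal/mol above the start. The barrier comes from a single initial conformer. I read on to the product. The end lies 2.2 kcal/mol below the start. That gives a return barrier of 4.3 kcal/mol. How far can I lean on these barriers? One barrier of the step, forward or back, lies near the error of the method. What stays outside the count? Zero-point energy is missing from the electronic energies, and a hydrogen moves in this step. I close by placing the step in its setting. This is one step of the cycle, from a complex taken as already formed. The drawing fixed which carbon ends on cobalt, and the calculation did not choose it.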